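`[H]/N=[CH:9]/[C:2](C)(C)[N:7]=[O:4]`

What does this nitroso compound do in its single step, and how high is the barrier?

Start with what the drawing shows: C2 carries two methyl groups, and its other two neighbours are the nitroso nitrogen N7 and the imine carbon C9, in `[H]/N=[CH:9]/[C:2](C)(C)[N:7]=[O:4]>>[H]/N=[CH:9]/[N+:7]([O-:4])=[C:2](C)C`. A carbon-nitrogen bond forms, a carbon-carbon bond breaks, a carbon-nitrogen single bond becomes a double bond and a nitrogen-oxygen double bond becomes a single bond: this pattern the step shares with the other members of its class, steps that start from one molecule, all from a public data set, all recomputed at one level. The sorting looks at the changing bonds and at which of them share an atom, at nothing beyond in the molecule; the members hold up to 8 non-hydrogen atoms.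

Now take the step atom by atom. The reactant is an open chain that branches at C2. At one end stands the imine group, where C9 bears one hydrogen and a double bond to a nitrogen that carries a hydrogen of its own. At the other end stands N7, with a single bond to C2 and a double bond to O4, and neither of these two atoms bears a formal charge. C9 and N7 share no bond in the reactant. The new bond C9-N7 forms and C2-C9 breaks, so the imine carbon ends up bonded to N7 and no longer to C2. N7-O4 drops to a single bond, and C2-N7 rises to a double bond. At the saddle point C2, C9 and N7 form a ring of three atoms, and O4 lies outside it. The product is a nitrone, with a positive formal charge on N7 and a negative one on O4; C2 now bears only its two methyl groups beside N7.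

The two barriers told here count from the minimum at the reactant end of the path; in this class one molecule passes through the saddle point; all at B3LYP-D3(BJ)/def2-SVP in the gas phase, the geometries and harmonic frequencies too. Zero-point energy is what a molecule's vibrations keep at absolute zero; a barrier takes in its change from starting point to saddle point. With zero-point energy the barrier of this step reads 36.1 kcal/mol, in electronic energy 37.7 kcal/mol: they differ by the correction, -1.6 kcal/mol. -1.7 kcal/mol is the median correction over 31 of the class's steps, and -2.4 kcal/mol to -1.0 kcal/mol holds four in five of them; the step told here lies inside that range. A margin of 0.7 kcal/mol around the electronic barrier less 1.7 kcal/mol took in at least four in five of these steps: keep it for a further step. On this step the rule predicts 36.0 kcal/mol, the calculation finds 36.1 kcal/mol, 0.1 kcal/mol away, inside the margin.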